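`C=C(C)N[C:4](O)=[O:3].[H][H]`

The question: how high is the barrier for adding dihydrogen across the carbon-oxygen double bond of this carbamic acid, where does that barrier stand among the steps of its class, and what allowance does it give for a next step of that class? As drawn, C4 carries a hydroxyl group and a nitrogen besides its double bond to O3: `C=C(C)N[C:4](O)=[O:3].[H][H]>>C=C(C)N[CH:4](O)[OH:3]`. The steps classed with this one are steps that start from two molecules, taken from a public data set and computed anew; they share one pattern of bonds with it: a carbon-hydrogen bond forms, a hydrogen-oxygen bond forms, a hydrogen-hydrogen bond breaks and a carbon-oxygen double bond becomes a single bond. Membership goes by the changing bonds and by which of them share an atom, not by what else the molecules bear; the largest member has 9 non-hydrogen atoms. The nitrogen on C4 bears one hydrogen and a propenyl group, attached through the central carbon of that group, which also holds a methyl group and a double bond to a terminal methylene. O3 is bonded to C4 alone and bears no hydrogen. The other reactant is dihydrogen, the two atoms Ha and Hb joined by the single bond Hb-Ha. In the step, Hb-Ha breaks and its atoms part: C4-Ha forms at the carbon and O3-Hb forms at the oxygen, while C4-O3 drops to a single bond. At the saddle point C4, O3, Hb and Ha form a ring of four atoms. In the product C4 bears Ha, the nitrogen and two hydroxyl groups, one of them new and made of O3 and Hb. Barriers from the separated molecules, in electronic energy, in the gas phase, on geometries optimised at B3LYP-D3(BJ)/def2-SVP. The barrier of this step: 68.7 kcal/mol at B3LYP-D3(BJ)/def2-SVP; 71.2 kcal/mol at ωB97M-V/def2-TZVP; the move, +2.5 kcal/mol. Its class, 44 steps computed alike, has a median of +2.1 kcal/mol for that change, with eight of ten from +0.9 kcal/mol to +3.1 kcal/mol: this step lies inside that span. Take the barrier at B3LYP-D3(BJ)/def2-SVP of a next step computed alike and add the median of its class; the barrier at ωB97M-V/def2-TZVP should lie within 1.2 kcal/mol of that: in the class itself that held for eight of ten or more of the steps. Left as it stands, this step's 68.7 kcal/mol at B3LYP-D3(BJ)/def2-SVP lies 2.5 kcal/mol from its barrier at ωB97M-V/def2-TZVP; once the median is added the distance is 0.4 kcal/mol (the sum: 70.8 kcal/mol): within the allowance. This step belongs to the 44 steps counted.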